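Student: How does this bridged molecule give up carbon dioxide, and which bond goes first?

Tutor: Take the groups as drawn in `COC(=O)[C@H]1[C@H](c2ccco2)[C@H:1]2[CH:4]=[CH:6][C@@H:9]1[C:5](=O)[O:7]2>>O=[C:5]=[O:7].COC(=O)[C@H]1[C@H](c2ccco2)[CH:1]=[CH:4][CH:6]=[CH:9]1`. A six-membered carbocycle carries a bridge of two atoms, the carbonyl carbon C5 and the ring oxygen O7. O7 sits on C1, and C5 sits on C9. C1 stands next to the carbon that bears the furyl group, and C9 stands next to the carbon that bears the ester group. C4 and C6 share the ring's double bond.

The step drawn here, read from left to right, is a retro-Diels-Alder loss of carbon dioxide from the bicyclic adduct of a 2-pyrone and an alkene.

C9-C5 and C1-O7 are the two bonds that break. C4-C1 and C9-C6 each rise to a double bond, C6-C4 drops to a single bond, and O7-C5 rises to a double bond as carbon dioxide leaves.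

From the structures one would expect these two breaking bonds to behave differently. The forecaster reasoned that C1-O7 would be the polar bond, helped by the carbonyl on C5 and by the furyl group near C1. It reasoned that C9-C5 would lack such help and that it would lag behind. The forecaster judged that no true intermediate would appear and that a single transition state would carry the path in one stage. The forecaster expected a central transition state, since the step should release energy yet the bonds would still have to stretch. It judged that the furyl group should lower the barrier only a little.

Now for the path. Unless something else is named, an energy here is an electronic energy at B3LYP-D3(BJ)/def2-SVP in the gas phase, and a barrier is counted from the minimum at the reactant end of the path. By bond order is meant the Wiberg bond order in the IAO basis.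

Take C1-O7 and C9-C5 at a point on the climb: 24% into the stretch of the path in which the bonds change, the electronic energy at B3LYP-D3(BJ)/def2-SVP in the gas phase stands at 21.7 kcal/mol above the minimum at the reactant end of the path; C9-C5 is 1.57 Å long (bond order 0.87), C1-O7 is 1.91 Å long (0.62).

Where does the transition state lie? The transition state comes at 53% of the stretch of the path in which the bonds change. The blind forecast that the transition state would be central holds: judged by how far the bond changes have come at the transition state, 54% on average (under 40% early, over 60% late), the transition state is central; the per cent of the stretch says where it lies on the way, which is another measure.

How high is that climb? The calculation yields a barrier of 38.9 kcal/mol in electronic energy above the minimum at the reactant end of the path at ωB97M-V/def2-TZVP//B3LYP-D3(BJ)/def2-SVP in the gas phase. The path's own profile has a barrier of 31.4 kcal/mol in electronic energy above the minimum at the reactant end of the path at B3LYP-D3(BJ)/def2-SVP in the gas phase. The blind forecast of 32.0 kcal/mol for the barrier in electronic energy above the minimum at the reactant end of the path at B3LYP-D3(BJ)/def2-SVP in the gas phase lies 0.6 kcal/mol over the calculated value and counts as a hit.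

Do the two bonds change together or one after the other? The blind forecast that C1-O7 would change before C9-C5 along the path holds: along the path C1-O7 changes before C9-C5. Taking each bond on its own, C1-O7 reaches half of its change at 38% of the stretch of the path in which the bonds change, and C9-C5 reaches half of its change at 61% of that stretch.

In how many stages does the path run? The blind forecast that the path would run in one stage holds: along the path the bonds change in one stage.

Now take C9-C5 and C1-O7 once more: 96% into the stretch of the path in which the bonds change, the electronic energy at B3LYP-D3(BJ)/def2-SVP in the gas phase stands at 13.7 kcal/mol above the minimum at the reactant end of the path; C9-C5 is 2.34 Å long (bond order 0.09), C1-O7 is 2.51 Å long (0.02). At 96% of that stretch the path is not yet at its end: the energy there lies 23.8 kcal/mol above the minimum at the product end of the path. The step as a whole carries a -10.1 kcal/mol reaction energy in electronic energy between the minima at the two ends of the path at B3LYP-D3(BJ)/def2-SVP in the gas phase.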